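Both paths start from the same two molecules, `CC[N:9]=[N+:5]=[N-:7]` and `Fc1cc(F)cc([C:2]#[CH:3])c1`. In the azide, N9 carries the ethyl group, N5 stands in the middle of the nitrogen chain and N7 is the terminal atom. In the alkyne, C2 carries the difluorophenyl ring and C3 carries hydrogen. Each path joins the two ends of the nitrogen chain to the two carbons of the triple bond, and each gives a five-membered ring that holds N9, N5, N7, C2 and C3. The three nitrogens stay joined in the same sequence, N9 to N5 to N7, in both products, and C2 stays bonded to C3. Two bonds form on either path. The fork lies in which nitrogen meets which carbon.

On the substituted carbon at terminal nitrogen path, `CC[N:9]=[N+:5]=[N-:7].Fc1cc(F)cc([C:2]#[CH:3])c1>>CC[n:9]1[n:5][n:7][c:2](-c2cc(F)cc(F)c2)[cH:3]1`, N9-C3 and N7-C2 form. The difluorophenyl ring ends up on the ring carbon bonded to N7, as in `CC[n:9]1[cH:3][c:2](-c2cc(F)cc(F)c2)[n:7][n:5]1`, and the ring reads N9, N5, N7, C2, C3. On the substituted carbon at substituted nitrogen path, `CC[N:9]=[N+:5]=[N-:7].Fc1cc(F)cc([C:2]#[CH:3])c1>>CC[n:9]1[n:5][n:7][cH:3][c:2]1-c1cc(F)cc(F)c1`, N9-C2 and N7-C3 form. Here the difluorophenyl ring ends up on the ring carbon bonded to N9, the atom that carries the ethyl group, as in `CC[n:9]1[n:5][n:7][cH:3][c:2]1-c1cc(F)cc(F)c1`, and the ring reads N9, N5, N7, C3, C2.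

Two questions stay open. What does each transition state look like in its forming bonds? And what barrier does each path have?

At each transition state the reacting atoms form a ring of five atoms. Which of the two forming bonds is the shorter on each path? For the terminal nitrogen case, the optimised structure answers directly: N9-C3 at the transition state of the substituted carbon at terminal nitrogen path, 2.12 Å, is shorter than N7-C2, 2.29 Å. Progress along a bond is a separate matter from its length, and here the bond orders are of Wiberg's kind, in the IAO basis, at B3LYP-D3(BJ)/def2-SVP. On that measure, at the transition state of the substituted carbon at terminal nitrogen path, N9-C3 and N7-C2 are about equally far along. Turning to the other path, the optimised structure has a pair of its own: N9-C2 at the transition state of the substituted carbon at substituted nitrogen path, 2.23 Å, is longer than N7-C3, 2.13 Å. On the same measure, at the transition state of the substituted carbon at substituted nitrogen path, N7-C3 and N9-C2 are about equally far along. As for the place of the saddle point along each path, the transition state is early in both paths.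

The energies come next. Unless the sentence names something else, read every energy as electronic energy at ωB97M-V/def2-TZVP on geometries from B3LYP-D3(BJ)/def2-SVP in the gas phase and every barrier as measured from the separated molecules. Taken in the order in which the paths were drawn, from the substituted carbon at terminal nitrogen path to the substituted carbon at substituted nitrogen path the barrier in electronic energy above the separated molecules at ωB97M-V/def2-TZVP//B3LYP-D3(BJ)/def2-SVP in the gas phase goes down by 1.5 kcal/mol, from 19.3 kcal/mol to 17.8 kcal/mol. On these barriers, the substituted carbon at substituted nitrogen path is favoured over the substituted carbon at terminal nitrogen path, of the paths computed.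

What, then, sets the two transition states apart? The two paths are about the same in the mean share of their change in bond order that the two forming bonds have made and the synchronicity, all at the transition state.

Now turn to the two products drawn at the outset. The reaction energy in electronic energy between the separate, relaxed molecules of the two sides at ωB97M-V/def2-TZVP//B3LYP-D3(BJ)/def2-SVP in the gas phase on the substituted carbon at terminal nitrogen path, -77.1 kcal/mol, is lower than that on the substituted carbon at substituted nitrogen path, -74.6 kcal/mol.

A second pair of barrier values stands beside the ones already given: the barrier in electronic energy above the separated molecules at B3LYP-D3(BJ)/def2-SVP in the gas phase on the substituted carbon at substituted nitrogen path, 12.3 kcal/mol, is lower than that on the substituted carbon at terminal nitrogen path, 14.1 kcal/mol.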